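I start at the far end of `FC(F)(F)c1cc(CO[C@H]2CC[C@@H:1]([N:5]([C:2]([O:3][CH3:6])=[O:4])[CH3:7])[C@@H]2c2ccccc2)cc(C(F)(F)F)c1`. A benzene ring carries two trifluoromethyl groups, and between them, on the same ring, sits a methylene arm. That arm leads through an ether oxygen to a cyclopentane ring. I walk round this ring from the carbon holding the ether oxygen to its neighbour, which holds a phenyl group. The next carbon is C1, and C1 holds N5. N5 has two further partners: the methyl carbon C7 and the carbonyl carbon C2. C2 holds O4 as its carbonyl oxygen and also O3, and O3 ends the chain at the methyl carbon C6. The walk stops here.

The step is a rotation about the carbon-nitrogen bond of a carbamate. On one flank of N5 the whole ring and its aryl baggage ride on C1, and on the other flank there is only the methyl group C7. Energies and geometries were produced by OrbMol v2 (a neural network potential). The drawing gives me connections and leaves the shape open, and I have questions. Which group faces O4 at each end of the turn? How far does C2-N5 stretch on the way? Does N5 keep its three bonds in one plane? Do the other bonds at C2 respond? How tall is the barrier, and do the two ends differ in energy?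

I take the ends first. In the first minimum C1 stands on the side of O4, and in the second minimum C7 does. The dihedral angle O4-C2-N5-C7 reads 68° in the transition state, against about -175° in the first minimum and about 5° in the second minimum. The dihedral angle O4-C2-N5-C1 runs from about -5° in the first minimum to -61° in the transition state and to about 175° in the second minimum. At the transition state C1 and C7 straddle the carbonyl plane and lean toward O4.

Now I look at the bonds. C2-N5 runs from 1.36 Å in the first minimum to 1.42 Å at the saddle point and to 1.36 Å in the second minimum. In the first minimum the sum of the three bond angles at N5 is 359°, at the transition state about 340°, in the second minimum 359°. I move on to the atoms at C2. C2-O3 goes from 1.35 Å in the first minimum to 1.34 Å at the saddle point and to 1.35 Å in the second minimum. C2-O4 is 1.22 Å in the first minimum, 1.21 Å at the saddle point and 1.21 Å in the second minimum. The tilt about O3-C2, counted from flat, stays at about 0° throughout.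

OrbMol v2 was trained to match ωB97M-V with def2-TZVPD. That settles the shape, and I turn to the energies. The zero is the starting form, with gas-phase electronic energy. The path over the top passes a saddle point 14.3 kcal/mol above the start. The barrier comes from one initial conformer. End minus start is 0.6 kcal/mol, too little to call one the lower. Just one of the two ways over the top was computed.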